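Notes to self on one step, with labels: `Oc1c(nc2c(ccc(CC)c2C[N:7](C)CC(=O)O)n1)O.[CH3:2][Br:8]>>CCc1c(c2c(nc(O)c(n2)O)cc1)C[N+:7](CC(O)=O)(C)[CH3:2].[Br-:8]`.

On seeing these structures the forecaster reasoned that two neutral molecules become an ion pair, so the transition state should be strongly charge-separated. The change drawn is a halide displacement at carbon by a tertiary amine. Reading the drawing myself: N7 carries a methyl group, a methylene joined to the ring and a methylene joined to the acid group. N7-C2 forms and C2-Br8 breaks.

The forecaster expected that separated charge to cost energy at the transition state. It judged that a methyl carbon and a good leaving group like bromide should keep the barrier down. It also reasoned that attack at a methyl centre should tolerate the groups on N7 well. The forecaster thought the acid-bearing arm and the electron-poor ring should slightly reduce the nucleophilicity of N7. The forecaster argued that the large substrate should stabilise the developing dipole. The acid hydroxyl group might also swing toward the departing bromine, and that contact should lower the transition state noticeably. The forecaster reasoned that the attraction between the two molecules should help as well. It concluded with one figure for the barrier.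

For the geometry the forecaster pictured a late transition state. It expected C2-Br8 to be strongly stretched, with the leaving bromine far from C2. It expected N7-C2 to be clearly partial.

The structures and energies were produced by a neural network potential, OrbMol v2. For the energies below, values are gas-phase electronic energy, counted from the separate molecules, save where noted.

The calculation gives this step a 16.1 kcal/mol barrier. The blind forecast of 14.0 kcal/mol for the barrier lies 2.1 kcal/mol under the calculated value. The path was traced from one starting conformer.

Now the geometry. The three reacting atoms stand with N7-C2-Br8 at 173° at the transition state. Take the bond to nitrogen: the saddle point has N7-C2 at 2.00 Å in the transition structure. The guess of 2.02 Å for N7-C2 is 0.02 Å longer than the calculated value. The product has an N7-C2 distance of 1.50 Å at the path's product end.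

One convention for the next lines: GFN2-xTB yielded charges and Wiberg bond orders. The saddle point shows an N7-C2 bond order of 0.37 at the saddle and a C2-Br8 bond order of 0.55. On the two partners, the substrate has given up charge at the saddle point, and the bromomethane has taken up charge at the transition state.

Back to the bond to bromine: the bromomethane has C2-Br8 of length 1.95 Å at the path's reactant end. The computed saddle point shows a C2-Br8 separation of 2.46 Å at the saddle. The forecast of 2.50 Å for C2-Br8 is 0.04 Å longer than the calculated value. The potential was built to copy ωB97M-V/def2-TZVPD.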